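`CO[C:4]1=[CH:10][C@@H:3]2[O:1][C:9](=O)[C@H:5]1[C:2](C)=[C:6]2OC>>CO[c:4]1[cH:10][cH:3][c:6](OC)[c:2](C)[cH:5]1.O=[C:9]=[O:1]`

`CO[C:4]1=[CH:10][C@H:3]2[O:1][C:9](=O)[C@@H:5]1[C:2](C)=[C:6]2SC>>CO[c:4]1[cH:10][cH:3][c:6](SC)[c:2](C)[cH:5]1.O=[C:9]=[O:1]`

The pair shown is made of two reactions of a single class: from left to right as drawn, a retro-Diels-Alder loss of carbon dioxide from the bicyclic adduct of a 2-pyrone and an alkyne each time.

The one change between the two structures is the group on C6: a methoxy group in the methoxy member, a methylthio group in the methylthio member. On the left-hand side of each reaction stands a single bicyclic molecule. Its six-membered carbon ring is made of C2, C3, C4, C5, C6 and C10, with C3 and C5 bridged by O1 and C9, and C9 carries a carbonyl oxygen. On the right-hand side stand two molecules: a benzene ring built from those six carbons, and carbon dioxide, made up of C9, O1 and the carbonyl oxygen. In both reactions two bonds are gone: C5-C9 and C3-O1. O1-C9 rises to a double bond. C5-C4, C5-C2, C10-C3 and C3-C6, single bonds on the left-hand side, gain double-bond character in the benzene ring, and C4-C10 and C2-C6, drawn double on the left-hand side, are bonds of that ring on the right-hand side. On the left-hand side the changed group sits on C6, an end of the C2-C6 double bond and next to C3, the atom that holds O1. On the right-hand side it sits on C6 of the benzene ring, with C3 and C2 as its ring neighbours.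

The reaction energies compared come from the single level B3LYP-D3(BJ)/def2-SVP, for the gas phase; a difference of 1.0 kcal/mol or less is too close to call; above that, the lower reaction energy is the more negative or less positive one; right-hand side less left-hand side, taken between the separate, relaxed molecules of the two sides: that is either member's reaction energy; the same structures, optimised at B3LYP-D3(BJ)/def2-SVP, are used for both kinds of energy, and the harmonic frequencies come from that level; each free energy is that of ideal gases at 1 atm and 298.15 K; both reactions split one molecule into two; the entropy gained with the new free motion enters only the free energy, with a minus sign.

Taken in electronic energy, the reaction energy is -45.6 kcal/mol in the methoxy member's case and -40.8 kcal/mol in the methylthio member's; the two differ by 4.8 kcal/mol, with the methoxy member the lower.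

In free energy the reaction energy of the methoxy member is -58.7 kcal/mol and that of the methylthio member -54.7 kcal/mol; the methoxy member's reaction energy is the lower of the two, by 4.0 kcal/mol.

Run the methylthio member's reaction forwards and the methoxy member's backwards, on paper: the energy of that exchange is the methylthio member's reaction energy less the methoxy member's.

From electronic energy to free energy, -13.1 kcal/mol is the shift of the methoxy member's reaction energy and -13.9 kcal/mol that of the methylthio member's; the difference was +4.8 kcal/mol and becomes +4.0 kcal/mol: a change of 0.8 kcal/mol.

For 326 pairs from 245 reactions of the class, the median sizes are 13.4 kcal/mol for the shift of a reaction energy and 0.4 kcal/mol for the change of a difference; in eight pairs out of ten the change stays at 0.8 kcal/mol or less; a lower member can be named in electronic energy in 247 pairs: in free energy the same member is lower in 213, the other in none, and the call is too close in 34; that count includes this pair.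

For a pair of the class that was not counted, take the difference in free energy to be its value in electronic energy: within 0.8 kcal/mol of that value eight times out of ten; in 213 of the 247 ranked pairs the lower member stays the same; the 0.4 kcal/mol of a difference compares with 13.4 kcal/mol for a reaction energy on its own: at least double; the counts compare one setting with the other and give no verdict on the harmonic treatment.

This pair's own difference changes by 0.8 kcal/mol between the two settings, within the rule's 0.8 kcal/mol; and the methoxy member keeps the lower reaction energy from electronic energy to free energy.

How often such an estimate holds was counted on some computed cases of the class; for further cases it may hold less often.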